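`N#CC[C:9](CC#N)=[S+:7][O-:8].CC(=O)[C:2]#[CH:3]`

On the sulfine, C9 carries two cyanomethyl groups and is double-bonded to S7, and S7 carries O8, with a formal plus on sulfur and a formal minus on oxygen. On the alkyne, C2 carries the acetyl group and C3 carries only a hydrogen. The reaction as drawn is `N#CC[C:9](CC#N)=[S+:7][O-:8].CC(=O)[C:2]#[CH:3]>>CC(=O)[C:2]1=[CH:3][O:8][S:7][C:9]1(CC#N)CC#N`. The step drawn here, read from left to right, is a 1,3-dipolar cycloaddition of a sulfine (a thiocarbonyl oxide) to an alkyne. C9 ends up on the acetyl-bearing C2, and O8 ends up on the terminal C3. Read off the drawing, C9-C2 forms, O8-C3 forms, C9-S7 drops to a single bond, and C2-C3 drops to a double bond. The product has a five-membered ring of C2, C3, O8, S7 and C9, with the acetyl group on C2 and both cyanomethyl groups on C9.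

The forecaster reasoned that the two cyanomethyl groups would make the sulfine a poorer nucleophilic partner. It reasoned that the acetyl group would make the alkyne a good electrophile. The forecaster expected a bent dipole meeting a rigid linear alkyne to pay a distortion penalty. The forecaster concluded that the barrier would be higher than for a well-matched dipole. For the overall energy, the forecaster reasoned that pi bonds would be traded for two new sigma bonds, and that the charge-separated dipole would be neutralized. The step should run clearly downhill. The weak sulfur-oxygen bond should hold the energy release back, and the loss of the sulfine's delocalization should do the same.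

Now to the height of the climb. Barriers are counted from the separated molecules; unless something else is named they are given in electronic energy, in the gas phase, at ωB97M-V/def2-TZVP//B3LYP-D3(BJ)/def2-SVP. The saddle point of this step has a barrier in electronic energy above the separated molecules at ωB97M-V/def2-TZVP//B3LYP-D3(BJ)/def2-SVP in the gas phase that comes to 15.4 kcal/mol. The blind forecast of 17.0 kcal/mol for the barrier in electronic energy above the separated molecules at ωB97M-V/def2-TZVP//B3LYP-D3(BJ)/def2-SVP in the gas phase was 1.6 kcal/mol too high, which counts as a hit.

Move the starting point and the same saddle point shows a barrier in electronic energy above the complex of the two partners at ωB97M-V/def2-TZVP//B3LYP-D3(BJ)/def2-SVP in the gas phase that comes to 24.5 kcal/mol. The distance between the two zeros can also be read at the level that made the geometries. Counted from the complex of the two partners the barrier in electronic energy at B3LYP-D3(BJ)/def2-SVP in the gas phase is 13.2 kcal/mol higher than counted from the separated molecules. Keep basis-set superposition in mind: with a double-zeta basis, partners that sit close use each other's basis functions, so the complex and the saddle point both come out a few kcal/mol too low relative to the separated molecules.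

Next comes the choice of method. Keeping the structures of the saddle point and of the minima on both sides as B3LYP-D3(BJ)/def2-SVP gave them, the barrier in electronic energy above the separated molecules in the gas phase is 3.3 kcal/mol at B3LYP-D3(BJ)/def2-SVP, 6.4 kcal/mol at M06-2X/6-31G(d), 12.6 kcal/mol at ωB97X-D/6-311+G(d,p), 9.1 kcal/mol at ωB97X-D/def2-SVP and 15.4 kcal/mol at ωB97M-V/def2-TZVP. Step by step from the base value, in electronic energy in the gas phase, the change from B3LYP-D3(BJ)/def2-SVP to M06-2X/6-31G(d)//B3LYP-D3(BJ)/def2-SVP raises the barrier, counted from the separated molecules, by 3.2 kcal/mol. Next in line, in electronic energy in the gas phase, the change from B3LYP-D3(BJ)/def2-SVP to ωB97X-D/def2-SVP//B3LYP-D3(BJ)/def2-SVP raises the barrier, counted from the separated molecules, by 5.8 kcal/mol. For the third comparison, in electronic energy in the gas phase, the change from B3LYP-D3(BJ)/def2-SVP to ωB97X-D/6-311+G(d,p)//B3LYP-D3(BJ)/def2-SVP raises the barrier, counted from the separated molecules, by 9.3 kcal/mol.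

That leaves where the step leads. The step has a reaction energy of -62.4 kcal/mol in electronic energy between the separate, relaxed molecules of the two sides at ωB97M-V/def2-TZVP//B3LYP-D3(BJ)/def2-SVP in the gas phase. The blind forecast of -38.0 kcal/mol for the reaction energy in electronic energy between the separate, relaxed molecules of the two sides at ωB97M-V/def2-TZVP//B3LYP-D3(BJ)/def2-SVP in the gas phase was 24.4 kcal/mol too high. The path has a reaction energy of -53.2 kcal/mol in electronic energy between the minima at the two ends of the path at ωB97M-V/def2-TZVP//B3LYP-D3(BJ)/def2-SVP in the gas phase. The calculation also finds a reaction energy of -62.1 kcal/mol in electronic energy between the minima at the two ends of the path at B3LYP-D3(BJ)/def2-SVP in the gas phase.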